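`CC(C)[C:2]1=[C:5](C#N)[C:6](=[O:7])[C:10](=[O:4])[O:9]1`

An isopropyl group sits on C2 and a cyano group on C5, the two ends of the ring double bond. The ring has five atoms: C2, C5, C6, C10 and O9. O9 links C2 to C10, C6 and C10 are bonded to each other, and each of those two carries a carbonyl oxygen, O7 on C6 and O4 on C10.

The step as drawn: `CC(C)[C:2]1=[C:5](C#N)[C:6](=[O:7])[C:10](=[O:4])[O:9]1>>CC(C)[C:2]([C:5](C#N)=[C:6]=[O:7])=[O:9].[C-:10]#[O+:4]`

The step drawn here, read from left to right, is a loss of carbon monoxide from a furan-2,3-dione to an alpha-oxoketene.

Reading the drawing: O9-C10 and C10-C6 break, and C10 leaves with O4 as carbon monoxide. O9-C2 rises to a double bond, C5-C2 drops to a single bond, and C6-C5 rises to a double bond. C5, C6 and O7 make up the ketene end of the product.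

Now what one would expect from that. The forecaster reasoned that breaking two sigma bonds in one motion would set the height of the barrier, and that the forming ketene pi bond and the strengthening carbon-oxygen bond of the leaving carbon monoxide would compensate only in part. It reasoned that the two lost sigma bonds would be roughly balanced by the triple bond of carbon monoxide, the new ketene pi bond and the opening of the ring, and that the electronic balance should end on the uphill side.

Time for energies. The setting, unless another is named: electronic energy, ωB97M-V/def2-TZVP//B3LYP-D3(BJ)/def2-SVP, the gas phase, with a barrier measured from the reactant at its lowest located minimum.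

The calculation arrives at a barrier that comes to 26.7 kcal/mol above the reactant at its lowest located minimum, in electronic energy at ωB97M-V/def2-TZVP//B3LYP-D3(BJ)/def2-SVP in the gas phase. The blind forecast of 32.0 kcal/mol for the barrier in electronic energy above the reactant at its lowest located minimum at ωB97M-V/def2-TZVP//B3LYP-D3(BJ)/def2-SVP in the gas phase was 5.3 kcal/mol too high.

Next I go through the kinds of energy, same saddle point each time. Zero-point energy comes first, with a barrier that comes to 23.9 kcal/mol above the reactant at its lowest located minimum, in electronic energy with zero-point energy at ωB97M-V/def2-TZVP//B3LYP-D3(BJ)/def2-SVP in the gas phase. Enthalpy gives a barrier that comes to 24.6 kcal/mol above the reactant at its lowest located minimum, in enthalpy at ωB97M-V/def2-TZVP//B3LYP-D3(BJ)/def2-SVP in the gas phase. Harmonic free energy gives a barrier that comes to 23.0 kcal/mol above the reactant at its lowest located minimum, in free energy (harmonic, 1 atm) at ωB97M-V/def2-TZVP//B3LYP-D3(BJ)/def2-SVP in the gas phase.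

The treatment of low modes after Grimme places each vibration's entropy between that of a harmonic oscillator and that of a free rotor, the softer the vibration the closer to the rotor, while zero-point energy and enthalpy stay harmonic. That treatment yields a barrier that comes to 23.2 kcal/mol above the reactant at its lowest located minimum, in free energy (low modes after Grimme, 1 atm) at ωB97M-V/def2-TZVP//B3LYP-D3(BJ)/def2-SVP in the gas phase.

Then the standard state. With the molar standard state, the harmonic treatment gives a barrier that comes to 23.0 kcal/mol above the reactant at its lowest located minimum, in free energy (harmonic, 1 M) at ωB97M-V/def2-TZVP//B3LYP-D3(BJ)/def2-SVP in the gas phase. The low-mode treatment with that standard state gives a barrier that comes to 23.2 kcal/mol above the reactant at its lowest located minimum, in free energy (low modes after Grimme, 1 M) at ωB97M-V/def2-TZVP//B3LYP-D3(BJ)/def2-SVP in the gas phase.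

Back in electronic energy, the count can also start from the minimum at the reactant end of the path, which gives a barrier that comes to 26.7 kcal/mol above the minimum at the reactant end of the path, in electronic energy at ωB97M-V/def2-TZVP//B3LYP-D3(BJ)/def2-SVP in the gas phase.

Last, where the step leads. The step has a 12.9 kcal/mol reaction energy between the minima at the two ends of the path, in electronic energy at ωB97M-V/def2-TZVP//B3LYP-D3(BJ)/def2-SVP in the gas phase. A second figure is a 19.6 kcal/mol reaction energy between the minima at the two ends of the path, in electronic energy at B3LYP-D3(BJ)/def2-SVP in the gas phase. The calculation also has a 15.1 kcal/mol reaction energy between the separate, relaxed molecules of the two sides, in electronic energy at ωB97M-V/def2-TZVP//B3LYP-D3(BJ)/def2-SVP in the gas phase. The blind forecast of 4.0 kcal/mol for the reaction energy in electronic energy between the separate, relaxed molecules of the two sides at ωB97M-V/def2-TZVP//B3LYP-D3(BJ)/def2-SVP in the gas phase was 11.1 kcal/mol too low.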